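`[H]/[N:3]=[C:1](/C=C)O[CH2:2][CH2:6][OH:9]`

Two bonds have to be made, C2-C1 and N3-H9, and two have to be broken, C2-C6 and O9-H9. In the reactant `[H]/[N:3]=[C:1](/C=C)O[CH2:2][CH2:6][OH:9]` the carbon C1 carries a vinyl group, the imine nitrogen N3 and an ether oxygen. That oxygen is joined to the methylene carbon C2, which continues through C6 to the hydroxyl oxygen O9 and its hydrogen H9. When C2-C1 closes, C1, C2 and the ether oxygen make up the three-membered ring of `C=C[C:1]1([NH2:3])[CH2:2]O1`. H9 moves from O9 to N3 and turns the imine nitrogen into an amino group, while C1-N3 drops to a single bond. The fragment of C6 and O9 is released when C2-C6 breaks; its bond C6-O9 rises to a double bond, and it leaves as `[CH2:6]=[O:9]`. At the saddle point the reacting atoms C1, C2, C6, O9, H9 and N3 form a ring of six atoms. The saddle point and the minima on both sides of it were optimised at B3LYP-D3(BJ)/def2-SVP; every other level enters as a single point on those geometries. How high is the barrier of this step, and how much does the number move when the level changes? A convention comes in front of the energies: unless something else is named, an energy here is an electronic energy at B3LYP-D3(BJ)/def2-SVP in the gas phase, and a barrier is counted from the minimum at the reactant end of the path. For the climb the calculation gives a barrier of 64.3 kcal/mol in electronic energy above the minimum at the reactant end of the path at B3LYP-D3(BJ)/def2-SVP in the gas phase. For the change from reactant to products it gives a reaction energy of 34.1 kcal/mol in electronic energy between the minima at the two ends of the path at B3LYP-D3(BJ)/def2-SVP in the gas phase. What does the same functional give once its dispersion term is left out? The calculation then gives a barrier of 66.2 kcal/mol in electronic energy above the minimum at the reactant end of the path at B3LYP/def2-SVP//B3LYP-D3(BJ)/def2-SVP in the gas phase, beside a reaction energy of 33.6 kcal/mol in electronic energy between the minima at the two ends of the path at B3LYP/def2-SVP//B3LYP-D3(BJ)/def2-SVP in the gas phase. By the calculation, at B3LYP-D3(BJ)/def2-SVP, in electronic energy, the D3(BJ) dispersion term lowers the barrier, counted from the minimum at the reactant end of the path, by 1.9 kcal/mol. Next comes the other functional with its own basis set, for which the calculation gives a barrier of 68.2 kcal/mol in electronic energy above the minimum at the reactant end of the path at ωB97M-V/def2-TZVP//B3LYP-D3(BJ)/def2-SVP in the gas phase. The products come out there with a reaction energy of 31.9 kcal/mol in electronic energy between the minima at the two ends of the path at ωB97M-V/def2-TZVP//B3LYP-D3(BJ)/def2-SVP in the gas phase. According to the calculation, going from B3LYP-D3(BJ)/def2-SVP to ωB97M-V/def2-TZVP//B3LYP-D3(BJ)/def2-SVP, in electronic energy in the gas phase, raises the barrier, counted from the minimum at the reactant end of the path, by 3.9 kcal/mol.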